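The forecaster could see the structures, the bonds that change, the level and the medium; it could see no number from the calculation.

The step as drawn: `N1C(CC[C@@H](C1=O)N1C(=O)c2c(C1=O)c(Nc1ccc([C:3](=[CH2:1])OCC)cc1)ccc2)=O.C[N:9](C)[CH2:4]>>[C:3](OCC)(c1ccc(cc1)Nc1cccc2C(N(C(=O)c21)[C@@H]1C(NC(=O)CC1)=O)=O)[CH2:1][CH2:4][N:9](C)C`. The step is an attack of a carbon radical on the unsubstituted end of a vinyl arene. The substrate has a double bond C1-C3, with C1 as the methylene carbon, and C3 carries the ethoxy group and the aryl ring. The dimethylaminomethyl radical brings in C4, which is bonded to N9. The one new bond is C1-C4, and C1-C3 becomes single.

The forecaster reasoned that the unpaired electron would move to C3 and be stabilised there by the aryl ring and the ethoxy oxygen. It expected a clearly exothermic step and an early transition state. The forecaster thought that the stabilisation developing at C3 would lower the barrier. Polarity was expected to work against this. The forecaster judged the radical strongly nucleophilic and the alkene electron-rich, so it expected repulsion between filled orbitals and no great help from charge transfer. It reasoned that dispersion attraction between the partners would be partly lost at the approach geometry, and that this would add to the barrier. The forecaster concluded with one figure for the barrier. It judged the transition state early but not extremely so, and it expected the forming C1-C4 bond to be long there.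

Now the calculation. The neural network potential OrbMol v2 gave both geometries and energies. Convention for these notes: gas-phase electronic energy is meant, counted from the partners' complex.

The addition faces a 10.0 kcal/mol barrier. The blind forecast of 9.0 kcal/mol for the barrier proved 1.0 kcal/mol too low. For the energy balance of the step, the calculation yields a reaction energy that comes to -20.4 kcal/mol between the minima at either end. Just one starting conformer and arrangement of the partners was followed.

On to the geometries. The carbon-carbon double bond of the substrate shows C1-C3 measuring 1.33 Å at the start of the path, C1-C3 measuring 1.37 Å in the transition state and C1-C3 measuring 1.50 Å at the product end. Inside the dimethylaminomethyl unit there is N9-C4 measuring 1.38 Å at the start of the path, N9-C4 measuring 1.39 Å at the transition state and N9-C4 measuring 1.46 Å at the path's product end. The new bond shows C1-C4 measuring 1.55 Å at the path's end and C1-C4 measuring 2.30 Å at the saddle. The forecast of 2.30 Å for C1-C4 turned out right to the printed digit. The potential was trained to match ωB97M-V in def2-TZVPD. A hydrogen bond that is not drawn joins a hydrogen on nitrogen of the substrate to N9 at the end.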